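In the step drawn as `C=[C:3]([C:2](=O)[C:9](=C)C)[C:1](C)=O>>C=[C:9](C)[C:1](C)=O.C=[C:3]=[C:2]=O`, C3 carries a terminal methylene group and two carbonyl carbons, C1 and C2. The steps of its class are taken from two public data sets and computed anew: those in which the same pattern of bonds between the same elements forms, breaks and changes in order. The reactant is an open-chain diketone with eight carbons and two oxygens. C1 is the carbonyl carbon of an acetyl group: it bears a methyl group and its oxygen, and its third neighbour is C3. C2 is the other carbonyl carbon, and it stands between C3 and C9. C9 is an alkene carbon with a methyl group and a methylene end of its own. The chain therefore holds two alkene units, one on each side of C2, and the two carbonyl carbons C1 and C2 are joined through C3. One molecule goes in and two come out. The bonds C1-C3 and C2-C9 break, and the new bond C1-C9 forms, so the acetyl group leaves C3 and ends up on C9. C2-C3 rises to a double bond. Each carbonyl oxygen stays on its own carbon, and each hydrogen stays on its own carbon too. At the saddle point the reacting atoms C1, C3, C2 and C9 form a ring of four atoms. C9 now bears the acetyl group beside its methyl group and its methylene end, which makes the enone `C=C(C)C(C)=O`. C3 and C2 leave as the ketene `C=[C:3]=[C:2]=O`, a chain of three carbons in which C3 bears its methylene group and C2 its oxygen. Electronic energies in the gas phase, barriers from the minimum at the reactant end of the path; both levels on geometries from B3LYP-D3(BJ)/def2-SVP. The barrier of this step: 85.2 kcal/mol at B3LYP/def2-SVP; 83.1 kcal/mol at B3LYP-D3(BJ)/def2-SVP; the move, -2.1 kcal/mol. The class's own record, 413 steps computed alike: a median move of -0.5 kcal/mol, eight of ten from -1.3 kcal/mol to +0.1 kcal/mol: this step lies under the lower end of that span. Between B3LYP/def2-SVP and B3LYP-D3(BJ)/def2-SVP the class's median move is small, -0.5 kcal/mol: on a next step of this class computed alike it is the allowance that counts: 0.8 kcal/mol around the barrier at B3LYP/def2-SVP with the median added, as in eight of ten or more of these steps. For this step the sum is 84.7 kcal/mol and the barrier at B3LYP-D3(BJ)/def2-SVP 83.1 kcal/mol: 1.6 kcal/mol apart, outside the allowance; with nothing added the two barriers lie 2.1 kcal/mol apart; this step is one of the 413 steps counted.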